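How far apart do the two carbons of the new bond stand at the transition state, and how high is that saddle point? The step as drawn is `C([CH:3]=[CH2:5])N1C(=O)CS[C@H](c2c1[c:8]cc1[nH]ncc12)c1ccc(OC)cc1>>[c:8]12[CH2:5][CH:3]CN3C(=O)CS[C@H](c(c23)c2cn[nH]c2c1)c1ccc(OC)cc1`. The step is an attack of an aryl radical on an allyl group that makes a six-membered ring.

Begin with the structures. C8 is a carbon of the benzene ring in the fused ring system; it carries no hydrogen and bears the unpaired electron. Next to it stands the ring carbon that carries the amide nitrogen. That nitrogen bears the allyl group, whose terminal methylene is C5 and whose inner carbon is C3. One bond forms, C5-C8. C5-C3 becomes a single bond, and in the product the unpaired electron sits on C3.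

Two geometric questions are open. How much has the double bond of the allyl group stretched at the transition state? The computation returns C5-C3 of length 1.32 Å at the path's start, a C5-C3 distance of 1.34 Å at the saddle point and a C5-C3 distance of 1.49 Å in the path's last minimum. And how far apart are the two carbons of the new bond? The optimised structures show C5-C8 measuring 2.36 Å in the transition structure, set beside a C5-C8 length of 1.51 Å at the product end of the path.

Two energies remain to be known: what does this step cost, and where does it finish? For both, values are gas-phase electronic energy, counted from the minimum on the reactant side. Both energies and geometries were taken from OrbMol v2 (a neural network potential). The climb comes out as a barrier that comes to 3.4 kcal/mol. For the whole step there is a reaction energy of -40.0 kcal/mol from the first minimum to the last. The barrier comes from one initial conformer. The potential stands in for ωB97M-V/def2-TZVPD.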